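A: Which bonds have to be made and broken to get from the left side to the right side of `CC[CH:3]=[N+:5]=[N-:1].C[C:7]1=[C:9](C)C(=O)OC1=O>>CC[C@@H:3]1[N:5]=[N:1][C@@:9]2(C)C(=O)OC(=O)[C@@:7]12C`?

B: C3-C7 and N1-C9 are the two bonds to be made, and each joins one molecule to the other. The step drawn here, read from left to right, is a 1,3-dipolar cycloaddition of a diazo compound to an alkene. The drawing shows no bond that is gone entirely: C3-N5 drops to a single bond, and C7-C9 drops to a single bond. On the left stand two molecules. The first is diazopropane, in which C3 carries an ethyl group and one hydrogen and is double-bonded to N5. N5 bears a formal positive charge and is double-bonded to N1, which bears a formal negative charge. The second is dimethylmaleic anhydride, a five-membered ring of C7, C9, two carbonyl carbons and a ring oxygen. C7 and C9 are double-bonded to each other, and each carries a methyl group and one of the carbonyl carbons. On the right stands one neutral bicyclic molecule. Its new five-membered ring runs through C3, N5, N1, C9 and C7, with a double bond between N5 and N1. This ring shares C7-C9 with the anhydride ring. C3, C7 and C9 are stereocentres in the product.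

By reaction energy is meant the difference between the separate, relaxed molecules of the two sides; the two levels differ in how the energy is computed, not in the structures: the geometries are those of B3LYP-D3(BJ)/def2-SVP; all energies are electronic energies in the gas phase. For this step the calculation gives a reaction energy of -15.2 kcal/mol at B3LYP/def2-SVP and of -25.8 kcal/mol at B3LYP-D3(BJ)/def2-SVP, a shift of -10.6 kcal/mol. In this class, with 719 steps counted, shifts run from -9.7 kcal/mol to -6.3 kcal/mol in eight cases of ten, with a median of -7.8 kcal/mol; among those counted, this step lies under that span. For a further step in this class, take 7.8 kcal/mol off its reaction energy at B3LYP/def2-SVP to estimate the one at B3LYP-D3(BJ)/def2-SVP, usually to within 1.9 kcal/mol, as far as that span reaches from the median; what the margin covers is the shift's spread among the counted steps, not the error of either level. Worked on this step, -15.2 kcal/mol less 7.8 kcal/mol makes -23.0 kcal/mol; at B3LYP-D3(BJ)/def2-SVP the calculation gives -25.8 kcal/mol; the two values lie 2.8 kcal/mol apart, outside the margin.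

How often such an estimate holds was counted on some computed cases of the class; for further cases it may hold less often.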